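The bonds to be made and broken stand in the labelled reaction `[H]/[N:4]=[CH:2]/C.O=[C:1](OO)[CH3:8]>>C[CH:2]([NH:4][C:1](=O)OO)[CH3:8]`: C2-C8 and N4-C1 form, and C8-C1 breaks. The steps classed with this one are steps that start from two molecules, taken from a public data set and computed anew; they share one pattern of bonds with it: a carbon-carbon bond forms, a carbon-nitrogen bond forms, a carbon-carbon bond breaks and a carbon-nitrogen double bond becomes a single bond. Of a structure only the changing bonds, and which of them have an atom in common, decide on membership; 10 non-hydrogen atoms is the largest member's size. One reactant, `[H]/[N:4]=[CH:2]/C`, is ethanimine: C2 bears a methyl group and a hydrogen and is double-bonded to N4, which bears one hydrogen. The other reactant, `O=[C:1](OO)[CH3:8]`, is peracetic acid: its carbonyl carbon C1 bears the methyl carbon C8, a doubly bonded oxygen and a hydroperoxy group. The methyl carbon C8 passes from C1 to C2, and N4 takes its place on C1. C2-N4 drops to a single bond. At the saddle point, C2, N4, C1 and C8 form a ring of four atoms. The product, `C[CH:2]([NH:4][C:1](=O)OO)[CH3:8]`, is a branched molecule in which C2 now bears two methyl groups, a hydrogen and N4, N4 bears a hydrogen and the carbonyl carbon C1, and C1 bears N4, the doubly bonded oxygen and the hydroperoxy group. Barriers from the separated molecules, in electronic energy, in the gas phase, on geometries optimised at B3LYP-D3(BJ)/def2-SVP. The barrier of this step: 79.2 kcal/mol at M06-2X/def2-TZVP; 79.7 kcal/mol at ωB97M-V/def2-TZVP; the move, +0.5 kcal/mol. For that change the class's median is +0.6 kcal/mol over 44 steps computed alike; eight of ten lie between -0.8 kcal/mol and +1.2 kcal/mol; this step lies inside that span. The class moves by +0.6 kcal/mol in the median, by less than its allowance; on a single step the median may help or not; the barrier at ωB97M-V/def2-TZVP of a next step computed alike is estimated by its barrier at M06-2X/def2-TZVP with the class's median added, give or take 1.4 kcal/mol: the sum lay that near in eight of ten or more of the steps counted. On this step itself the barrier at M06-2X/def2-TZVP lies 0.5 kcal/mol from the one at ωB97M-V/def2-TZVP; the median added brings it to 79.8 kcal/mol, 0.1 kcal/mol away: within the allowance. This step is itself among the 44 steps counted.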